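When `CSO` meets `C#CC(C)(C)c1ncco1`, which of the two alkyne carbons ends up bonded to sulfur?

Start by labelling what you have. In the alkyne, `CC(C)(c1ncco1)[C:9]#[CH:7]`, C7 is the terminal carbon and C9 is the substituted one: it carries a carbon with two methyl groups and a five-membered oxazole ring. In the partner, `C[S:2][OH:1]`, sulfur S2 bears a methyl group and O1, and O1 bears H1. What has to happen? H1 must leave oxygen and end up on carbon, sulfur must bond to the other alkyne carbon, and the oxygen stays on sulfur. Which carbon takes which partner gives you the fork.

Here is one way: `CC(C)(c1ncco1)[C:9]#[CH:7].C[S:2][OH:1]>>CC(C)(c1ncco1)[C:9](=[CH2:7])[S@:2](C)=[O:1]`. You can read the changes straight off the drawing: C7-H1 and C9-S2 form, and O1-H1 breaks. The product, `[CH2:7]=[C:9]([S@:2](C)=[O:1])C(C)(C)c1ncco1`, has a methylene end at C7 and sulfur on C9.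

Here is the other way: `CC(C)(c1ncco1)[C:9]#[CH:7].C[S:2][OH:1]>>CC(C)(c1ncco1)/[CH:9]=[CH:7]/[S@@:2](C)=[O:1]`. Swap the two carbons: C9-H1 and C7-S2 form, and O1-H1 breaks again. The product, `C[S@@:2](=[O:1])/[CH:7]=[CH:9]/C(C)(C)c1ncco1`, has sulfur on the terminal carbon C7 and the former H1 on C9. On both paths, C7-C9 is drawn triple on the left and double on the right, S2-O1 goes from single to double, and the oxazole ring is drawn alike on both sides. You are looking at two isomers from one pair of molecules.

So what is open? How high is the barrier on each path, and which of the two has the smaller one? And what separates the two transition states? Keep those questions in mind as we go.

Take the heights now. Read every energy as electronic energy at ωB97M-V/def2-TZVP on geometries from B3LYP-D3(BJ)/def2-SVP in the gas phase unless the sentence names something else, and every barrier as measured from the separated molecules. Set the two paths side by side: going from the sulfur at less substituted carbon path to the sulfur at more substituted carbon path lowers the barrier in electronic energy above the separated molecules at ωB97M-V/def2-TZVP//B3LYP-D3(BJ)/def2-SVP in the gas phase by 3.2 kcal/mol, from 13.6 kcal/mol to 10.4 kcal/mol. The verdict of the calculation is short: the sulfur at more substituted carbon path is favoured over the sulfur at less substituted carbon path, of the paths computed.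

What about the products? The reaction energy in electronic energy between the separate, relaxed molecules of the two sides at ωB97M-V/def2-TZVP//B3LYP-D3(BJ)/def2-SVP in the gas phase on the sulfur at less substituted carbon path, -32.8 kcal/mol, is lower than that on the sulfur at more substituted carbon path, -31.5 kcal/mol.

Now go back to the transition states themselves. The bond orders are of Wiberg's kind, in the IAO basis and the charges are IAO charges, at B3LYP-D3(BJ)/def2-SVP. Where on each path does the saddle point stand? The transition state is early in both paths. How do the two paths compare in the bonds that are changing? The two paths are about the same in the mean share of their change in bond order that the three forming and breaking bonds have made, the charge on O1, the charge on H1 and the synchronicity, all at the transition state.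

Next, follow H1, which moves from oxygen to carbon on each path. At the transition state of the sulfur at more substituted carbon path, O1-H1 and C7-H1 are about equally far along. On the other side of the fork, O1-H1 and C9-H1 are about equally far along at the transition state of the sulfur at less substituted carbon path.

Where, then, can you see a difference between the two saddle points? Look at the two alkyne carbons, the atoms that carry the choice. The path with sulfur on C9 shows C7 with a charge of -0.36 e at the transition state of the sulfur at more substituted carbon path and C9 with a charge of -0.03 e. The path with sulfur on C7 shows C9 with a charge of -0.18 e at the transition state of the sulfur at less substituted carbon path and C7 with a charge of -0.22 e. And sulfur itself? The charge on S2 at the transition state of the sulfur at less substituted carbon path, 0.64 e, is more positive than that at the transition state of the sulfur at more substituted carbon path, 0.61 e.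

One closing comparison of the two barriers, for you to set beside the gap you saw earlier: the barrier in electronic energy above the separated molecules at B3LYP-D3(BJ)/def2-SVP in the gas phase on the sulfur at less substituted carbon path, 8.0 kcal/mol, is higher than that on the sulfur at more substituted carbon path, 4.2 kcal/mol.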